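Student: a paper quotes one barrier for this cycloaddition; how high is it when other levels are put on the same optimised structures?

Start with the molecules as drawn. The diene is `C[C:5]([CH:3]=[CH2:6])=[CH2:8]`. Its four reacting carbons run C6, C3, C5, C8, with methylene ends at C6 and C8, a hydrogen on C3 and a methyl group on C5. The alkene partner is `C[C:2]([N+](=O)[O-])=[CH2:1]`. Here C1 is a plain methylene end, while C2 bears both a methyl group and the nitro group. The product `C[C:5]1=[CH:3][CH2:6][CH2:1][C@@:2](C)([N+](=O)[O-])[CH2:8]1` is a six-membered carbocycle, and C2 in it is a carbon with four different neighbours, holding methyl and nitro.

Reading one side against the other gives the bond changes. C6-C1 forms and C8-C2 forms, so the methylene end C1 joins C6, and the carbon with the nitro group joins C8, the end next to the methyl-bearing C5. C3-C5 rises to a double bond. C6-C3 drops to a single bond, C5-C8 drops to a single bond, and C1-C2 drops to a single bond. At the saddle point the reacting atoms form a ring of six atoms, and its shape is endo. The saddle point and the minima on both sides were optimised at B3LYP-D3(BJ)/def2-SVP in the gas phase; each further level is a single point on those structures.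

That leaves your question in three parts. How high is the barrier at the level of the optimisation? What do the two further levels give? How does each number stand against the first?

A convention comes before any energy: unless something else is named, an energy here is an electronic energy at B3LYP-D3(BJ)/def2-SVP in the gas phase, and a barrier is counted from the separated molecules.

For the approach of the two molecules the calculation finds a barrier of 9.2 kcal/mol in electronic energy above the separated molecules at B3LYP-D3(BJ)/def2-SVP in the gas phase. With the single points, the saddle point has a barrier of 19.2 kcal/mol in electronic energy above the separated molecules at B3LYP/6-31G(d)//B3LYP-D3(BJ)/def2-SVP in the gas phase. The remaining level gives a barrier of 19.5 kcal/mol in electronic energy above the separated molecules at B3LYP/def2-SVP//B3LYP-D3(BJ)/def2-SVP in the gas phase.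

Now the reaction energies, in the same order. Ring closure comes with a reaction energy of -49.7 kcal/mol in electronic energy between the separate, relaxed molecules of the two sides at B3LYP-D3(BJ)/def2-SVP in the gas phase. The second level yields a reaction energy of -40.6 kcal/mol in electronic energy between the separate, relaxed molecules of the two sides at B3LYP/6-31G(d)//B3LYP-D3(BJ)/def2-SVP in the gas phase, and the third a reaction energy of -41.1 kcal/mol in electronic energy between the separate, relaxed molecules of the two sides at B3LYP/def2-SVP//B3LYP-D3(BJ)/def2-SVP in the gas phase.

Finally the shifts of the barrier. In electronic energy in the gas phase, the change from B3LYP-D3(BJ)/def2-SVP to B3LYP/6-31G(d)//B3LYP-D3(BJ)/def2-SVP raises the barrier, counted from the separated molecules, by 10.1 kcal/mol. In electronic energy in the gas phase, the change from B3LYP-D3(BJ)/def2-SVP to B3LYP/def2-SVP//B3LYP-D3(BJ)/def2-SVP raises the barrier, counted from the separated molecules, by 10.3 kcal/mol.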